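How high is the barrier when the aryl ring on a ring nitrogen swings round past its neighbours, in a pair of compounds we have been drawing side by side? A neural network potential named OrbMol v2 yielded both energies and geometries. Before any energy, though, look at the drawings.

The first is `Oc1c(cc[c:3](-[c:2]2cc(-c3ccc(C(=O)N)cc3)[n:7][n:8]2-[c:5]2[c:9]([OH:4])ccc[cH:1]2)c1)O`, case A. Its core is a five-membered ring in which N7 and N8 are bonded to each other. The benzene ring that starts at C3 holds two neighbouring hydroxy groups, and a further benzene ring on the far side of the core ends in an amide.

The second is `[c:19]1(ccc(c[cH:10]1)C(F)(F)F)-[c:12]1[n:15]n[c:13]([NH2:11])[n:14]1-[c:18]1[c:16](ccc(Cl)[cH:20]1)[OH:17]`, case B. Its core is a five-membered ring with three nitrogens: N14 sits between C12 and C13, and N15 with one further nitrogen completes it. The benzene ring that starts at C19 ends in a trifluoromethyl group, and the ring on N14 holds a chlorine opposite its hydroxy group.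

At the moving part the two are built alike: N8-C5 and N14-C18 each tie a nitrogen of the five-membered ring to a carbon of a benzene ring. Each shows the passage of two linked aromatic rings through one plane. Away from the axis, the amide, the trifluoromethyl group and the chlorine each belong to one drawing alone. These molecules differ in more than the groups beside the axis. What differs at the moving part is the company on the flanks, and that is where I look first.

Of the four atoms beside the axis of case A, C9 bears a hydroxy group, C1 bears a hydrogen, C2 bears an aryl ring and N7 is bare. Around N14-C18 of case B, C13 bears an amino group, C12 bears an aryl ring, C16 bears a hydroxy group and C20 bears a hydrogen. Set those lists against each other: case A leaves one flank of the five-membered ring open, where case B fills both.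

Take case A first, and follow the atoms as the rings come into line. In the flat form of case A C2 lines up with C1, and N7 with C9. At the saddle point the angle between the two ring planes of case A comes to 1°; it is about 45° before the turn and about 45° after the turn. Where C2 of case A passes C1, C3···H1 closes to 2.27 Å at the transition state. C2-C3 of case A turns as well on the way. C9-O4 of case A turns as well on the way. Now for the energies. Barriers start from the starting form, as gas-phase electronic energy. The whole passage takes a climb of 4.1 kcal/mol to the saddle point for case A. One starting conformer of each molecule was followed. End minus start of case A comes to 0.1 kcal/mol, and the two count as level.

Case B goes the same way, with its own pairing of atoms. In the flat form of case B C13 lines up with C20, and C12 with C16. The angle between the two ring planes of case B is about 65° before the turn, 9° at the saddle and about 70° after the turn. The dihedral angle C13-N14-C18-C16 of case B is 175° at the saddle. At the saddle point, where C13 of case B meets C20, H11···H20 is down to 2.03 Å. On the edge where C12 of case B faces C16, the closest contact at the saddle point is C19···O17 at 2.57 Å. The axis and its neighbouring angle can be followed as well. At the transition state the angle C13-N14-C18 of case B comes to 125°; it is 126° before the turn and 126° after the turn. Before the turn N14-C18 of case B is 1.42 Å, at the transition state 1.45 Å, after the turn 1.42 Å. A turn about C12-C19 of case B comes with the motion. Getting across here costs a climb of 21.2 kcal/mol to the saddle point for case B. The potential was built to copy ωB97M-V with def2-TZVPD. End minus start of case B comes to 0.5 kcal/mol, and the two count as level. One way over the top was computed for each molecule, and more may exist. Lay the two climbs next to each other, and the note comes down to a single line. Case A passes over a barrier 17.1 kcal/mol lower than that of case B.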